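`C[Si:5](C)(C)[C@H:3]1[CH:2]=[CH:1][C:8](Cl)=[CH:6]1`

The trimethylsilyl group sits on C3, the one saturated ring carbon, and C3 has C2 and C6 as its neighbours. The ring holds five carbons. C2-C1 and C8-C6 are drawn as double bonds, and the chlorine sits on C8. The step as drawn, for later reference: `C[Si:5](C)(C)[C@H:3]1[CH:2]=[CH:1][C:8](Cl)=[CH:6]1>>C[Si:5](C)(C)[C@@H:2]1[CH:3]=[CH:6][C:8](Cl)=[CH:1]1`. Si5-C3 breaks and Si5-C2 forms, so the silyl group moves to the neighbouring ring carbon. C3-C6 and C1-C8 rise to double bonds, while C2-C1 and C8-C6 drop to single bonds.

From these structures one would expect an easy shift. The forecaster pictured large, diffuse valence orbitals on silicon that could bridge two adjacent ring carbons at once. It reasoned that a long, comparatively weak carbon-silicon bond would cost little to stretch. The forecaster pictured the remaining diene fragment as a delocalised five-carbon array. It reasoned that this array would accommodate the migrating group at either end. The forecaster concluded that this silyl shift should be far easier than the corresponding hydrogen or alkyl shifts.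

The forecaster reasoned that the two ends of the path would be equivalent in substitution pattern. In the forecaster's view the chlorine would have no directional influence on the shift. The transition state should then sit midway along the path. Si5-C2 and Si5-C3 should be equal in length there. Neither bond should change ahead of the other. The forecaster expected a single smooth stage through one saddle point.

Now the path itself. Unless something else is named, an energy here is an electronic energy at B3LYP-D3(BJ)/def2-SVP in the gas phase, and a barrier is counted from the minimum at the reactant end of the path. Bond orders are Wiberg bond orders in the IAO basis.

Near the reactant end, the thing to watch is the pair of bonds at Si5. 1% into the stretch of the path in which the bonds change, the electronic energy at B3LYP-D3(BJ)/def2-SVP in the gas phase stands at 4.1 kcal/mol above the minimum at the reactant end of the path; Si5-C2 is 2.64 Å long (bond order 0.06), Si5-C3 is 1.97 Å long (0.70).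

Next question: where along the path does the saddle point sit? The transition state lies at 50% of the stretch of the path in which the bonds change. The blind forecast that the transition state would be central holds: judged by how far the bond changes have come, the transition state is central.

How much does it cost to get there? The climb comes out as a barrier in electronic energy above the minimum at the reactant end of the path at B3LYP-D3(BJ)/def2-SVP in the gas phase that comes to 14.9 kcal/mol. Beside it stands a barrier in electronic energy above the minimum at the reactant end of the path at ωB97M-V/def2-TZVP//B3LYP-D3(BJ)/def2-SVP in the gas phase that comes to 13.7 kcal/mol. On the height, the blind forecast of 15.0 kcal/mol for the barrier in electronic energy above the minimum at the reactant end of the path at B3LYP-D3(BJ)/def2-SVP in the gas phase came out 0.1 kcal/mol too high, which counts as a hit.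

Do the two bonds at Si5 change together or one after the other? Si5-C3 reaches half of its change at 49% of the stretch of the path in which the bonds change, and Si5-C2 reaches half of its change at 51% of that stretch. At the saddle point itself, Si5-C3 and Si5-C2 are about equally far along at the transition state. Regarding the sequence, the blind forecast that the two bonds would change together along the path holds: along the path Si5-C3 and Si5-C2 change together.

On to the product end, with the same pair of bonds at Si5 in view. 99% into the stretch of the path in which the bonds change, the electronic energy at B3LYP-D3(BJ)/def2-SVP in the gas phase stands at 4.2 kcal/mol above the minimum at the reactant end of the path; Si5-C2 is 1.97 Å long (bond order 0.70), Si5-C3 is 2.64 Å long (0.06).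

As for the shape of the whole path, the blind forecast that the path would run in one stage holds: the path runs in one stage.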